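`COC(=O)C[C:1]#[C:3][CH2:2][O:6][C:5](C)=[CH2:8]`

A: Both reactions share one frame. C1 and C3 are joined by a triple bond, C2 is a methylene on C3, O6 links C2 to C5, and C5 carries a methyl group and a double bond to the methylene C8. Here it is in one member: `COC(=O)C[C:1]#[C:3][CH2:2][O:6][C:5](C)=[CH2:8]>>COC(=O)C[C:1]([CH2:8][C:5](C)=[O:6])=[C:3]=[CH2:2]`.

B: What happens to that frame?

A: C8-C1 forms and O6-C2 breaks in the same step, and at the transition state the reacting atoms form a ring of six atoms. In the product C5-O6 is a double bond and C2-C3 is a double bond, while C1-C3 has dropped from triple to double and C5-C8 from double to single.

B: And what differs between the two reactions?

A: Only the group on C1: (methoxycarbonyl)methyl in one member, isobutyl in the other. It stands directly on an atom that takes on a new bond, at one end of C8-C1.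

B: Then two questions are open. What does the swap do to the barrier, and what does it do to each of the two bonds at the transition state?

A: Take the barrier. Here the level is ωB97M-V/def2-TZVP//B3LYP-D3(BJ)/def2-SVP in the gas phase, energies are told in electronic energy and a barrier is measured from the minimum at the reactant end of the path, save where something else is named. Going from the (methoxycarbonyl)methyl member to the isobutyl member raises the barrier in electronic energy above the minimum at the reactant end of the path at ωB97M-V/def2-TZVP//B3LYP-D3(BJ)/def2-SVP in the gas phase by 2.2 kcal/mol, from 27.2 kcal/mol to 29.4 kcal/mol.

B: Now the transition states. Start at the atom carrying the group: how long is C8-C1 in each?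

A: C8-C1 at the transition state of the (methoxycarbonyl)methyl member, 2.10 Å, is shorter than that bond at the transition state of the isobutyl member, 2.19 Å.

B: And O6-C2, the bond that breaks?

A: O6-C2 at the transition state of the isobutyl member, 1.81 Å, is longer than that bond at the transition state of the (methoxycarbonyl)methyl member, 1.72 Å.

B: Lengths are one measure. What does the electronic structure add?

A: By bond order is meant the Wiberg bond order in the IAO basis, at B3LYP-D3(BJ)/def2-SVP. Taking the new bond by that measure, the share of its change in bond order that C8-C1 has made at the transition state of the isobutyl member, 34%, is smaller than that at the transition state of the (methoxycarbonyl)methyl member, 40%.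

B: And the breaking bond?

A: The share of its change in bond order that O6-C2 has made at the transition state of the isobutyl member, 45%, is larger than that at the transition state of the (methoxycarbonyl)methyl member, 38%.

B: How do the two bonds stand against each other in the (methoxycarbonyl)methyl member?

A: C8-C1 and O6-C2 are about equally far along at the transition state of the (methoxycarbonyl)methyl member. Along the path as a whole, the transition state is early in both members.

B: Where does the step end?

A: The reaction energy in electronic energy between the minima at the two ends of the path at ωB97M-V/def2-TZVP//B3LYP-D3(BJ)/def2-SVP in the gas phase for the (methoxycarbonyl)methyl member, -26.2 kcal/mol, is lower than that for the isobutyl member, -23.2 kcal/mol.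

B: Does the barrier go along with the O6-C2 distance at the transition state?

A: In this pair the lower barrier in electronic energy above the minimum at the reactant end of the path at ωB97M-V/def2-TZVP//B3LYP-D3(BJ)/def2-SVP in the gas phase goes with the shorter O6-C2 distance at the transition state.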